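`FC(F)(F)[C:3](/[CH:9]=[CH:7]\[CH:4]=[CH2:8])=[CH2:5]>>FC(F)(F)[C:3]1=[CH:9][CH:7]=[CH:4][CH2:8][CH2:5]1`

`C[C:3](/[CH:9]=[CH:7]\[CH:4]=[CH2:8])=[CH2:5]>>C[C:3]1=[CH:9][CH:7]=[CH:4][CH2:8][CH2:5]1`

As drawn, from left to right, either reaction is a 6 pi electrocyclic ring closure.

In the trifluoromethyl member and the methyl member alike, the reacting chain is the same: six carbons in the sequence C5, C3, C9, C7, C4, C8, with double bonds at C3-C5, C7-C9 and C4-C8, and single bonds at C3-C9 and C4-C7. Each reactant is an open-chain triene. Across the central double bond, C7-C9, the atoms C3 and C4 are drawn cis to one another, and C5 and C8 are methylene ends. The new bond C8-C5 forms between these two ends, and no bond breaks. C3-C5, C7-C9 and C4-C8 each drop to a single bond, while C3-C9 and C4-C7 each rise to a double bond. Each product is a six-membered carbon ring with two double bonds, a cyclohexadiene.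

The one group that is changed stands on C3: a trifluoromethyl group in the trifluoromethyl member, a methyl group in the methyl member. C3 is bonded directly to C5, so the group sits next to an atom of the new bond. In each product the group stays on C3, a ring carbon of the double bond C3-C9.

Electronic energy and the level B3LYP-D3(BJ)/def2-SVP hold for every barrier here; the two barriers have one kind of zero: the reactant at its lowest located minimum; one set of geometries, from the gas phase, serves both media; at 1.0 kcal/mol or less a gap counts as too close to call.

The trifluoromethyl member comes to a barrier of 24.0 kcal/mol in the gas phase, the methyl member to one of 26.9 kcal/mol: the two lie 2.9 kcal/mol apart, and the trifluoromethyl member has the lower barrier.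

The trifluoromethyl member's barrier stands at 23.6 kcal/mol and the methyl member's at 27.2 kcal/mol in a conductor-like polarizable continuum model of acetonitrile: the two lie 3.6 kcal/mol apart, and the trifluoromethyl member has the lower barrier.

Between the gas phase and the conductor-like model of acetonitrile the two barriers move by -0.4 kcal/mol (the trifluoromethyl member) and +0.3 kcal/mol (the methyl member); with its sign, as the methyl member's barrier less the trifluoromethyl member's, the gap reads +2.9 kcal/mol and then +3.6 kcal/mol: a move of 0.7 kcal/mol.

Among 108 counted pairs that 88 reactions of the class form, the median size of a barrier's move is 0.2 kcal/mol, that of a gap's move 0.2 kcal/mol; 0.5 kcal/mol or less holds for eight of ten gaps; of the 74 pairs whose gap is called in the gas phase, the order is kept in the conductor-like model of acetonitrile by 67, turned round by none and too close to call for 7; this pair is among those counted.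

With a further pair of the class in view, the gap in the gas phase stands for the gap in the conductor-like model of acetonitrile, give or take 0.5 kcal/mol in eight cases of ten; the barriers themselves move no further in this class: 0.2 kcal/mol in the median against 0.2 kcal/mol; how true the continuum model is lies outside these numbers.

This pair's own move of the gap, 0.7 kcal/mol, lies beyond the 0.5 kcal/mol of eight in ten; and the order stands: the lower barrier is the trifluoromethyl member's in the gas phase and in the conductor-like model of acetonitrile.

How often such an estimate holds was counted on some computed cases of the class; for further cases it may hold less often.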